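The question is how high the barrier is, and what the transition state looks like, in the step `COC(=O)c1cc[c:6]([S@+:3]([CH2-:9])[CH2:4][CH3:7])cc1>>COC(=O)c1cc[c:6]([S:3][CH3:9])cc1.[CH2:4]=[CH2:7]`.

The forecaster saw only the structures, the bonds that change, the level and the medium. It saw no number of the calculation. The structures show a negatively charged carbon, C9, bonded to a positively charged sulfur, S3. The same sulfur carries the aryl ring through C6 and the ethyl group through C4, and the ester group stands para to S3 on that ring. H7 sits on C7, the outer carbon of the ethyl group. H7-C9 forms, H7-C7 breaks and C4-S3 breaks, and C7-C4 rises to a double bond. What leaves is the alkene `C=C`, and what stays behind is the sulfide `COC(=O)c1ccc(SC)cc1`.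

The step drawn here, read from left to right, is an alpha',beta elimination of a free sulfonium ylide over five centres, the ylide carbon taking the beta hydrogen, giving an alkene and a sulfide.

The forecaster reasoned that the ester group would help the positive sulfur to stabilise the carbanion at C9. That should make C9 a somewhat weaker base and should raise the barrier a little. The forecaster judged that C7 was only primary. It thought that H7 had no activation beyond the developing double bond. It reasoned that the strong carbanion would have to drive most of the transfer. The forecaster judged the cyclic arrangement ill suited to a linear proton transfer, which would add to the barrier. The forecaster concluded with a figure for the barrier from these effects.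

The forecaster reasoned that turning a zwitterion into two neutral closed-shell molecules should be clearly exothermic. With so strong a base, the saddle point should come before H7 had fully crossed. The forecaster expected H7-C7 to be moderately stretched and H7-C9 to be still long, and it gave a figure for each. The forecaster concluded that the transition state would be central.

Now to the calculation, and to the energy of the step. Concerning the energy, unless something else is named, an energy here is an electronic energy with zero-point energy at ωB97M-V/def2-TZVP on geometries from B3LYP-D3(BJ)/def2-SVP in the gas phase and a barrier is counted from the minimum at the reactant end of the path. The climb from the ylide comes out as a barrier of 18.1 kcal/mol at ωB97M-V/def2-TZVP//B3LYP-D3(BJ)/def2-SVP in the gas phase, in electronic energy with zero-point energy, above the minimum at the reactant end of the path. The blind forecast of 24.0 kcal/mol for the barrier in electronic energy with zero-point energy above the minimum at the reactant end of the path at ωB97M-V/def2-TZVP//B3LYP-D3(BJ)/def2-SVP in the gas phase came out 5.9 kcal/mol too high. For the whole step the calculation arrives at a -31.5 kcal/mol reaction energy at ωB97M-V/def2-TZVP//B3LYP-D3(BJ)/def2-SVP in the gas phase, in electronic energy with zero-point energy, between the minima at the two ends of the path.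

Next come the bonds to the travelling hydrogen. It starts out on its carbon, with H7-C7 at 1.10 Å at the reactant end of the path. The optimised structure then has H7-C7 at 1.21 Å at the transition state. The forecast of 1.32 Å for H7-C7 came out 0.11 Å too long. On the receiving side the reference is H7-C9 at 1.10 Å at the product end of the path. Against it stands H7-C9 at 1.74 Å at the transition state. The forecast of 1.50 Å for H7-C9 came out 0.24 Å too short. The bond between sulfur and C4 shows C4-S3 at 1.86 Å at the reactant end of the path and then C4-S3 at 2.30 Å at the transition state.

Lengths alone leave open how far each bond has come, and bond orders speak to that. Here, by bond order is meant the Wiberg bond order in the IAO basis, by charge the IAO charge, at B3LYP-D3(BJ)/def2-SVP. The saddle point has H7-C9 with a bond order of 0.25 at the transition state, H7-C7 with a bond order of 0.70 and C4-S3 with a bond order of 0.45. Beside these come C7-C4 with a bond order of 1.25 and S3-C6 with a bond order of 1.00. The ylide carbon carries a charge of -0.82 e on C9 at the reactant end of the path and then a charge of -0.65 e on C9 at the transition state. The sulfur carries a charge of 0.75 e on S3 at the reactant end of the path and then a charge of 0.51 e on S3 at the transition state.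

How far has each bond come on its way from reactant to product? H7-C9 stands at 26% of its change in bond order. H7-C7 stands at 27% of its change in bond order. C4-S3 stands at 48% of its change in bond order. The three forming and breaking bonds have made 34% of their change in bond order on average, and the calculation adds a synchronicity of 0.79 at the transition state. The blind forecast that the transition state would be central does not hold: the saddle point is early.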